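Step for these notes: `C[S:2][O:1][CH2:9][C:3]#[C:6]c1cc(F)cc(F)c1>>C[S@@:2](=[O:1])[C:6](c1cc(F)cc(F)c1)=[C:3]=[CH2:9]`.

The forecaster thought of the sulfur-oxygen single bond in the sulfenate as weak, and it reasoned that a much stronger sulfinyl bond would replace it. The step drawn here, read from left to right, is a [2,3]-sigmatropic rearrangement of a propargylic sulfenate to an allenyl sulfoxide.

Reading the drawing: S2 bears a methyl group and O1, O1 is joined to the methylene carbon C9, C9 is joined to C3, C3 and C6 share the triple bond, and C6 carries the aryl ring with its two fluorine atoms. On the product side, S2 is bound to C6 and carries O1 as a double bond, and C3 stands between C6 and C9 in the allene. So C6-S2 forms and C9-O1 breaks. C6-C3 drops to a double bond, while C3-C9 and O1-S2 each rise to a double bond. At the transition state the reacting atoms S2, O1, C9, C3 and C6 form a ring of five atoms.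

The forecaster mistakenly argued that trading the carbon-oxygen single bond for a carbon-sulfur bond and the allene should add to the driving force, when that trade by itself costs energy, as a carbon-sulfur bond is ordinarily weaker than a carbon-oxygen one. It expected a clearly exothermic step. The forecaster reasoned that this driving force should place the transition state early. The C9-O1 bond should then be only modestly stretched, and C6-S2 should still be long. The forecaster judged that O1 should leave the terminal methylene carbon C9 easily. It reasoned that the cyclic, charge-balanced character of the transition state would hold the barrier down.

Now to the calculation. The optimised saddle point has a single imaginary frequency of 326i cm-1. C9-O1 makes up 84% of the stretching of the two forming and breaking bonds in the imaginary mode, and C6-S2 makes up 16% of the stretching of the two forming and breaking bonds in the imaginary mode.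

Start with the forming bond. The product side has C6-S2 measuring 1.87 Å at the product end of the path, and the saddle point has C6-S2 measuring 2.27 Å at the transition state. The forecast of 2.45 Å for C6-S2 proved 0.18 Å too long.

Next, the breaking bond. It starts as C9-O1 measuring 1.43 Å at the reactant end of the path and stands at the saddle point as C9-O1 measuring 1.87 Å at the transition state. The forecast of 1.95 Å for C9-O1 proved 0.08 Å too long, which counts as a hit.

Then the height of the climb. For the energies, the level is ωB97M-V/def2-TZVP//B3LYP-D3(BJ)/def2-SVP in the gas phase, the energies are given in electronic energy with zero-point energy and a barrier is counted from the reactant at its lowest located minimum, unless something else is named. One set of structures, the saddle point and the minima on both sides as optimised at B3LYP-D3(BJ)/def2-SVP, gives a barrier in electronic energy with zero-point energy above the reactant at its lowest located minimum in the gas phase of 19.6 kcal/mol at B3LYP-D3(BJ)/def2-SVP, 21.6 kcal/mol at B3LYP/6-31G(d), 19.8 kcal/mol at PBE0-D3(BJ)/def2-SVP, 23.5 kcal/mol at ωB97X-D/6-311+G(d,p) and 19.9 kcal/mol at ωB97M-V/def2-TZVP. The blind forecast of 18.0 kcal/mol for the barrier in electronic energy with zero-point energy above the reactant at its lowest located minimum at ωB97M-V/def2-TZVP//B3LYP-D3(BJ)/def2-SVP in the gas phase proved 1.9 kcal/mol too low, which counts as a hit.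

For the overall energy balance, the calculation has a -3.9 kcal/mol reaction energy at ωB97M-V/def2-TZVP//B3LYP-D3(BJ)/def2-SVP in the gas phase, in electronic energy with zero-point energy, between the reactant and the product, each at its lowest located minimum.

How far have the bonds come at the saddle point? For this question, by bond order is meant the Wiberg bond order in the IAO basis, by charge the IAO charge, at B3LYP-D3(BJ)/def2-SVP. The two drawn changes appear as C6-S2 with a bond order of 0.42 at the transition state and C9-O1 with a bond order of 0.49. The carbon chain and the sulfur-oxygen link show C3-C9 with a bond order of 1.41, C6-C3 with a bond order of 2.21 and O1-S2 with a bond order of 1.12.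

On sulfur, the computed charges are S2 with a charge of 0.33 e at the reactant end of the path and S2 with a charge of 0.70 e at the transition state. On oxygen, they are O1 with a charge of -0.49 e at the reactant end of the path and O1 with a charge of -0.65 e at the transition state.

Along the path the bonds change in one stage, and along the path C6-S2 and C9-O1 change together. C6-S2 stands at 54% of its change in bond order at the transition state, and C9-O1 stands at 49% of its change in bond order. On average the two forming and breaking bonds stand at 51% of their change in bond order, with a synchronicity of 0.95 at the transition state. The blind forecast that the transition state would be early does not hold: the saddle point is central.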